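The question: how does the step `COC(=O)[N:8]=[N+:6]=[N-:1].C[Si](C)(C)O[CH:4]=[CH2:2]>>COC(=O)[N:8]1[N:6]=[N:1][CH2:2][C@@H:4]1O[Si](C)(C)C` run, bond by bond, and how high is its barrier?

As drawn, N8 carries the methoxycarbonyl group, N6 stands in the middle of the azide with a formal positive charge, and N1 is the bare terminal nitrogen with a formal negative charge. On the alkene, C4 carries the trimethylsilyloxy group and one hydrogen, while C2 is an unsubstituted methylene end. Partner A is `COC(=O)[N:8]=[N+:6]=[N-:1]`, which bears N1, N6 and N8, and partner B is `[CH2:2]=[CH:4]O[Si](C)(C)C`, which bears C2 and C4. As drawn, from left to right, this step is a 1,3-dipolar cycloaddition of an azide to an alkene.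

Two bonds form, N8-C4 and N1-C2, so a ring of five atoms closes: N8, N6, N1, C2 and C4. In the same step, C4-C2 drops to a single bond and N8-N6 drops to a single bond.

The forecaster reasoned that the ester-type group on N8 left the azide electron-poor and that the silyloxy oxygen pushed density into C2. From the structures one would expect the filled alkene orbital to meet the empty azide orbital. The forecaster concluded that N1-C2 would have advanced further than N8-C4 at the transition state. It expected the group on C4 to keep N8 further away. The forecaster reasoned that the narrowed orbital gap would make this one of the easier azide additions. The forecaster guessed a length for each forming bond and a height for the barrier.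

Now the transition state, where the reacting atoms form a ring of five atoms. The optimised structure has lengths of 2.37 Å for N8-C4 and 2.02 Å for N1-C2 at the transition state. The forecast of 2.35 Å for N8-C4 turned out 0.02 Å too short, which counts as a hit. The forecast of 2.10 Å for N1-C2 turned out 0.08 Å too long, which counts as a hit. For comparison, the new ring has N8-C4 measuring 1.47 Å at the product end of the path and N1-C2 measuring 1.48 Å.

How far has each bond come? The bond orders are of Wiberg's kind, in the IAO basis and the charges are IAO charges, at B3LYP-D3(BJ)/def2-SVP. The saddle point carries an N1-C2 bond order of 0.44 at the transition state beside an N8-C4 bond order of 0.19. N1-C2 has made 44% of its change in bond order, and N8-C4 has made 21% of its change in bond order. Along the path N1-C2 changes before N8-C4. The blind forecast that N1-C2 would be further along than N8-C4 at the transition state holds: at the transition state, N1-C2 is further along than N8-C4. The path has a single stage, and this is an early transition state.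

The energies come next: here the level is ωB97M-V/def2-TZVP//B3LYP-D3(BJ)/def2-SVP in the gas phase, energies are told in electronic energy with zero-point energy and a barrier is measured from the complex of the two partners, save where something else is named. What does it cost to bend each partner into shape? The electronic distortion energy of partner B at B3LYP-D3(BJ)/def2-SVP in the gas phase, 7.3 kcal/mol, is smaller than that of partner A, 26.6 kcal/mol. Against that cost stands an electronic interaction energy of -28.0 kcal/mol between the two distorted partners at the transition state at B3LYP-D3(BJ)/def2-SVP in the gas phase.

How high is the barrier? The calculation gives a barrier that comes to 20.2 kcal/mol in electronic energy with zero-point energy above the complex of the two partners at ωB97M-V/def2-TZVP//B3LYP-D3(BJ)/def2-SVP in the gas phase. The blind forecast of 16.0 kcal/mol for the barrier in electronic energy with zero-point energy above the complex of the two partners at ωB97M-V/def2-TZVP//B3LYP-D3(BJ)/def2-SVP in the gas phase turned out 4.2 kcal/mol too low. Where does the step end? The path closes with a reaction energy of -27.3 kcal/mol in electronic energy with zero-point energy between the minima at the two ends of the path at ωB97M-V/def2-TZVP//B3LYP-D3(BJ)/def2-SVP in the gas phase.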